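`COC[C:9]#[N+:3][S-:7].COC(=O)[C:4]#[C:1]C(F)(F)F`

Two new bonds, C9-C1 and S7-C4, have to be made in `COC[C:9]#[N+:3][S-:7].COC(=O)[C:4]#[C:1]C(F)(F)F>>COC[c:9]1[n:3][s:7][c:4](C(=O)OC)[c:1]1C(F)(F)F`, and the drawing marks none as broken. C9-N3 and C1-C4 each stand as a triple bond on the left and as a ring bond on the right. The step drawn here, read from left to right, is a 1,3-dipolar cycloaddition of a nitrile sulfide to an alkyne. C9 and S7 are the two ends of the three-atom chain, with the formal positive charge on N3 and the formal negative charge on S7. C1 and C4 are the two alkyne carbons, C1 bearing the trifluoromethyl group and C4 the ester group. The product `COCc1nsc(C(=O)OC)c1C(F)(F)F` holds a five-membered ring.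

How high is the saddle point between the separated molecules and this ring? And how far does the answer depend on the kind of energy quoted for that one structure?

Throughout, energies are given in electronic energy at ωB97M-V/def2-TZVP//B3LYP-D3(BJ)/def2-SVP in the gas phase, unless something else is named, and a barrier is counted from the separated molecules. For the bare electronic energy, the calculation arrives at a barrier in electronic energy above the separated molecules at ωB97M-V/def2-TZVP//B3LYP-D3(BJ)/def2-SVP in the gas phase that comes to 3.5 kcal/mol. The zero-point correction brings us to a barrier in electronic energy with zero-point energy above the separated molecules at ωB97M-V/def2-TZVP//B3LYP-D3(BJ)/def2-SVP in the gas phase that comes to 4.1 kcal/mol. Going from electronic energy to electronic energy with zero-point energy at B3LYP-D3(BJ)/def2-SVP in the gas phase moves the barrier, counted from the separated molecules, by 0.6 kcal/mol, which counts as about the same. Enthalpy comes next, with a barrier in enthalpy above the separated molecules at ωB97M-V/def2-TZVP//B3LYP-D3(BJ)/def2-SVP in the gas phase that comes to 3.9 kcal/mol. Going from electronic energy to enthalpy at B3LYP-D3(BJ)/def2-SVP in the gas phase moves the barrier, counted from the separated molecules, by 0.4 kcal/mol, which counts as about the same.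

Free energy is the next kind to examine, and for it the saddle point stands at a barrier in free energy (harmonic, 1 atm) above the separated molecules at ωB97M-V/def2-TZVP//B3LYP-D3(BJ)/def2-SVP in the gas phase that comes to 18.0 kcal/mol. Going from electronic energy to free energy (harmonic, 1 atm) at B3LYP-D3(BJ)/def2-SVP in the gas phase raises the barrier, counted from the separated molecules, by 14.5 kcal/mol.

The treatment of low modes after Grimme places the entropy of each vibration between that of a harmonic oscillator and that of a free rotor, nearer the rotor the softer the vibration, while zero-point energy and enthalpy stay harmonic. With this treatment, the same structure stands at a barrier in free energy (low modes after Grimme, 1 atm) above the separated molecules at ωB97M-V/def2-TZVP//B3LYP-D3(BJ)/def2-SVP in the gas phase that comes to 18.5 kcal/mol. Going from electronic energy to free energy (low modes after Grimme, 1 atm) at B3LYP-D3(BJ)/def2-SVP in the gas phase raises the barrier, counted from the separated molecules, by 15.0 kcal/mol.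

The standard state remains as the last choice. For harmonic vibrations, the saddle point now stands at a barrier in free energy (harmonic, 1 M) above the separated molecules at ωB97M-V/def2-TZVP//B3LYP-D3(BJ)/def2-SVP in the gas phase that comes to 16.1 kcal/mol. With the low modes handled as just described, the calculation places it at a barrier in free energy (low modes after Grimme, 1 M) above the separated molecules at ωB97M-V/def2-TZVP//B3LYP-D3(BJ)/def2-SVP in the gas phase that comes to 16.7 kcal/mol.

Where does the path end? The step has a reaction energy in electronic energy between the minima at the two ends of the path at ωB97M-V/def2-TZVP//B3LYP-D3(BJ)/def2-SVP in the gas phase that comes to -86.4 kcal/mol. The same path has a reaction energy in electronic energy between the minima at the two ends of the path at B3LYP-D3(BJ)/def2-SVP in the gas phase that comes to -78.5 kcal/mol.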